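The bonds to make and break come straight from `CO[C:9]1=[C:8](OC)[C@@H:6](C(C)C)[C:7]1=O>>CO[C:9](/[C:8](OC)=[CH:6]\C(C)C)=[C:7]=O`. C7-C6 breaks, C7-C9 rises to a double bond, C8-C6 rises to a double bond, and C9-C8 drops to a single bond. Nothing forms between atoms that were unbonded, so the list is one bond broken and three changing order, all among the same four carbons.

Now the left side, atom by atom. It is a ring of four carbons, running C9, C8, C6, C7 and back to C9. C9 and C8 share the ring double bond, and each carries a methoxy group. C6 is the saturated ring carbon, with one hydrogen and an isopropyl group, and it is the stereocentre. C7 is the carbonyl carbon, joined to C6 and C9 inside the ring.

Right side: the ring is gone and the same atoms make an open chain. C7 still has its oxygen and now has a double bond to C9 as well: a ketene. C9 holds its methoxy group and a single bond to C8. C8 holds its methoxy group and a double bond to C6, and C6 has its hydrogen and isopropyl group, with no stereocentre left. Reactant and product are isomers, and no partner comes in. Two curly arrows cover the whole change: the pair in C7-C6 goes to the space between C8 and C6, and the pi pair between C9 and C8 goes to the space between C9 and C7. No hydrogen shifts and neither methoxy group leaves its carbon.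

The question for the calculation: how high is the barrier to opening this ring?

Each number in a solvent rests on single points at the gas-phase geometries, in electronic energy at B3LYP-D3(BJ)/def2-SVP, and is set against the gas phase; the barrier is counted from the minimum at the reactant end of the path; up to 0.5 kcal/mol counts as about the same. The calculation finds a barrier of 30.9 kcal/mol in the gas phase for this ring opening. The conductor-like model raises the barrier by 1.1 kcal/mol in acetonitrile and raises it by 0.6 kcal/mol in toluene. SMD raises the barrier by 1.1 kcal/mol in acetonitrile and raises it by 0.8 kcal/mol in toluene. For each solvent the two continuum models, the conductor-like one and SMD, give barriers within 0.5 kcal/mol of each other. By charge is meant the IAO charge. The labelled atoms are the ring carbons C9, C8, C6 and C7 as drawn, and the bonds changing at them are C7-C6, C7-C9, C8-C6 and C9-C8. Signs aside, the labelled atoms bear about as much charge at the transition state as at the reactant end of the path. In every 100 steps computed alike whose labelled atoms bear about as much charge, signs aside, at the transition state, acetonitrile in the conductor-like model lowers the barrier in 51, raises it in 16 and leaves it about the same in 33: this step belongs to the 16 with the higher barrier; in SMD acetonitrile raises this step's barrier.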